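The forecaster thought first of a four-centre exchange, and it pictured the amino group changing carbons while the carbonyl oxygen takes its seat. I write the reasoning down before the numbers so I can check it later.

The structures, for my own reference. The reactants are `C[CH:4]=[O:9]` and `[H]/N=[C:6](\C)[NH2:2]`, and the product is the single molecule `[H]/N=[C:6](\C)[O:9][C@@H:4](C)[NH2:2]`. Between reactants and product N2-C4 forms, C6-O9 forms and C6-N2 breaks. C4-O9 is drawn double in the aldehyde and drops to a single bond in the product. At the saddle point the four atoms N2, C4, O9 and C6 make a ring.

Now the forecast. The forecaster reasoned that the amino nitrogen shares its lone pair with the neighbouring carbon-nitrogen double bond of the amidine. It reasoned that the bond from this nitrogen to the amidine carbon would therefore carry some double-bond character and would be costly to break. The forecaster argued that the same sharing should make the nitrogen a poorer nucleophile toward the aldehyde carbon than an ordinary amine. The forecaster thought the two methyl groups would each make their carbon a little less willing to accept an incoming atom. The forecaster judged the carbonyl oxygen a weak nucleophile, and it expected the four-membered ring to give poor overlap for both new bonds. From all this the forecaster expected a high barrier. On geometry, the forecaster reasoned that a strong breaking bond should mean a saddle point with the nitrogen stretched away from the amidine carbon and the new bond to the aldehyde carbon fairly well made. The forecaster assumed an even share of bond-order transfer, and it concluded that the transition state would be central.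

The energies are electronic energies at B3LYP-D3/TZVP in the gas phase, each side as the set optimised it, each molecule on its own: the energies and the saddle point come from the RGD1 data set, which assigned the saddle point to this reaction with a trained classifier and reports no path followed from it at a DFT level. Ours are the bond orders (Wiberg, IAO basis) and the IAO charges, at B3LYP-D3(BJ)/def2-SVP on the set's geometries.

Geometry of the ring comes next in my notes. The calculation gives N2-C4 at 1.51 Å and C6-O9 at 1.72 Å and C6-N2 at 1.69 Å at the transition state. For the bond orders it gives an N2-C4 bond order of 0.89, a C6-O9 bond order of 0.52 and a C6-N2 bond order of 0.64. The former carbonyl bond shows a C4-O9 bond order of 1.05. On how far each bond has come: N2-C4 has made 86% of its change in bond order, and C6-O9 has made 49% of its change in bond order. For the breaking bond, C6-N2 has made 46% of its change in bond order. Set side by side: at the transition state, N2-C4 is further along than C6-N2, and at the transition state, C6-O9 and C6-N2 are about equally far along. With N2-C4 ahead, the bond-order transfer is less evenly shared than the forecaster assumed. Over the set, the three forming and breaking bonds have made 60% of their change in bond order on average at the transition state. The charges in the ring are N2 with a charge of -0.32 e, C4 with a charge of 0.22 e and O9 with a charge of -0.55 e. The amidine carbon appears as C6 with a charge of 0.37 e.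

Then the energies. The calculation gives a barrier above the separate reactants that comes to 45.1 kcal/mol. For the step as a whole it gives a reaction energy that comes to -8.2 kcal/mol. For the way back it gives a reverse barrier of 53.3 kcal/mol above the product.

Item by item, then. On the height: the blind forecast of 45.0 kcal/mol for the barrier lies 0.1 kcal/mol under the calculated value and counts as a hit. On the new bond to nitrogen: the blind forecast of 1.65 Å for N2-C4 at the transition state is 0.14 Å longer than the calculated value and counts as a hit. On the breaking bond: the forecast of 1.95 Å for C6-N2 is 0.26 Å longer than the calculated value. On the position of the saddle point: the blind forecast that the transition state would be central does not hold: this is a late transition state.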